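`[H]/[N:8]=[CH:4]/[CH:2](O)[CH:3](C)[CH:7]=C`

Two bonds have to break and one has to form: C7-H7 breaks, C3-C2 breaks, and N8-H7 forms. The reactant is `[H]/[N:8]=[CH:4]/[CH:2](O)[CH:3](C)[CH:7]=C`. In it the imine nitrogen N8 is doubly bonded to C4, C4 is joined to the hydroxyl-bearing carbon C2, C2 to the methyl-bearing carbon C3, and C3 to the vinyl carbon C7, which carries H7. As H7 passes from carbon to nitrogen and the chain parts between C2 and C3, two fragments result. C3-C7 rises to a double bond. C7 keeps its double bond to the terminal methylene carbon. This fragment is the allene `C=[C:7]=[CH:3]C`. C2-C4 rises to a double bond, while N8-C4 drops to a single bond; the second fragment is `O/[CH:2]=[CH:4]\[NH2:8]`, with an amino group at one end of the new double bond and the hydroxyl group at the other. The whole reaction reads `[H]/[N:8]=[CH:4]/[CH:2](O)[CH:3](C)[CH:7]=C>>C=[C:7]=[CH:3]C.O/[CH:2]=[CH:4]\[NH2:8]`.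

At the saddle point the reacting atoms N8, C4, C2, C3, C7 and H7 form a ring of six atoms. The saddle point and the minima on both sides of it were optimised at B3LYP-D3(BJ)/def2-SVP, and every other level enters as a single point on these structures. How high is the barrier of this step, and what does it become when the level is changed? To fix the convention, the level is B3LYP-D3(BJ)/def2-SVP in the gas phase and the energies are given in electronic energy, unless something else is named; a barrier is counted from the minimum at the reactant end of the path.

According to the calculation, the barrier in electronic energy above the minimum at the reactant end of the path in the gas phase, always with the saddle point and the minima on both sides as optimised at B3LYP-D3(BJ)/def2-SVP, comes to 58.3 kcal/mol at B3LYP-D3(BJ)/def2-SVP, 59.1 kcal/mol at B3LYP/def2-SVP, 66.0 kcal/mol at M06-2X/def2-TZVP and 68.3 kcal/mol at ωB97M-V/def2-TZVP.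

The reaction energies are taken in the same order of levels. With the geometry's own level, the calculation gives a reaction energy of 29.0 kcal/mol in electronic energy between the minima at the two ends of the path at B3LYP-D3(BJ)/def2-SVP in the gas phase. Next comes a reaction energy of 27.2 kcal/mol in electronic energy between the minima at the two ends of the path at B3LYP/def2-SVP//B3LYP-D3(BJ)/def2-SVP in the gas phase. The third level yields a reaction energy of 29.5 kcal/mol in electronic energy between the minima at the two ends of the path at M06-2X/def2-TZVP//B3LYP-D3(BJ)/def2-SVP in the gas phase. The fourth yields a reaction energy of 31.4 kcal/mol in electronic energy between the minima at the two ends of the path at ωB97M-V/def2-TZVP//B3LYP-D3(BJ)/def2-SVP in the gas phase.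

How does each barrier stand against that of the geometry's own level? According to the calculation, set against B3LYP-D3(BJ)/def2-SVP, B3LYP/def2-SVP//B3LYP-D3(BJ)/def2-SVP moves the barrier, counted from the minimum at the reactant end of the path, by 0.9 kcal/mol, which counts as about the same, both in electronic energy in the gas phase. Set against B3LYP-D3(BJ)/def2-SVP, M06-2X/def2-TZVP//B3LYP-D3(BJ)/def2-SVP raises the barrier, counted from the minimum at the reactant end of the path, by 7.7 kcal/mol, both in electronic energy in the gas phase. Set against B3LYP-D3(BJ)/def2-SVP, ωB97M-V/def2-TZVP//B3LYP-D3(BJ)/def2-SVP raises the barrier, counted from the minimum at the reactant end of the path, by 10.0 kcal/mol, both in electronic energy in the gas phase.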